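Let us start with what is drawn. The ring partner `C[C:3]1=[CH:4]CC[CH:9]=[CH:7]1` is a six-membered carbocycle whose four carbons C4, C3, C7 and C9 carry two double bonds next to each other, and a methyl group sits on C3, next to the reacting end C4. The other end, C9, bears only hydrogen. The small partner `[CH2:1]=[O:8]` has nothing but hydrogens on C1 and a double bond to O8. In the product `C[C:3]1=[CH:7][C@@H:9]2CC[C@H:4]1[CH2:1][O:8]2` C4-C1 is a new bond and C9-O8 is a new bond, so C4 and C9 become bridgeheads of a bicyclic ether. C3-C7 rises to a double bond, while C4-C3, C7-C9 and C1-O8 each drop to a single bond.

How high would we place the climb from the drawing alone? The forecaster reasoned that the ring locks the four carbons in the shape needed for reaction, so that no conformational price should be paid. It thought the small partner unhindered but only mildly activated, so a barrier of middling height was expected. For the energy of the step, the forecaster argued that trading two pi bonds for two sigma bonds should pay. It reasoned that the bridged frame and the loss of a sturdy carbon-oxygen pi bond would take something back.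

Now we need a convention before we write any energy on the board: what follows is electronic energy at ωB97M-V/def2-TZVP on geometries from B3LYP-D3(BJ)/def2-SVP in the gas phase wherever nothing else is named, with each barrier counted from the separated molecules. For our saddle point the calculation gives a 19.4 kcal/mol barrier in electronic energy above the separated molecules at ωB97M-V/def2-TZVP//B3LYP-D3(BJ)/def2-SVP in the gas phase. On the height, the blind forecast of 21.0 kcal/mol for the barrier in electronic energy above the separated molecules at ωB97M-V/def2-TZVP//B3LYP-D3(BJ)/def2-SVP in the gas phase was 1.6 kcal/mol too high, which counts as a hit. Across the whole step we find a reaction energy of -25.6 kcal/mol in electronic energy between the separate, relaxed molecules of the two sides at ωB97M-V/def2-TZVP//B3LYP-D3(BJ)/def2-SVP in the gas phase. The blind forecast of -27.0 kcal/mol for the reaction energy in electronic energy between the separate, relaxed molecules of the two sides at ωB97M-V/def2-TZVP//B3LYP-D3(BJ)/def2-SVP in the gas phase was 1.4 kcal/mol too low, which counts as a hit.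

From where do we count? The two partners can meet in a complex, and from that zero the same saddle point shows a 22.8 kcal/mol barrier in electronic energy above the complex of the two partners at ωB97M-V/def2-TZVP//B3LYP-D3(BJ)/def2-SVP in the gas phase. At the level of the geometry itself, counted from the complex of the two partners the barrier in electronic energy at B3LYP-D3(BJ)/def2-SVP in the gas phase is 5.2 kcal/mol higher than counted from the separated molecules. One caution: in a basis of this size each partner borrows the other's basis functions once the two are close, which lowers the complex and the transition state by a few kcal/mol against the separated molecules (basis-set superposition).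

Then we keep the geometries and change the level. Written side by side, on the geometries optimised at B3LYP-D3(BJ)/def2-SVP, the saddle point's and those of the minima on both sides, the barrier in electronic energy above the separated molecules in the gas phase comes to 14.1 kcal/mol at B3LYP-D3(BJ)/def2-SVP, 16.5 kcal/mol at M06-2X/6-31G(d), 11.9 kcal/mol at PBE0-D3(BJ)/def2-SVP, 17.9 kcal/mol at ωB97X-D/def2-SVP and 19.4 kcal/mol at ωB97M-V/def2-TZVP. Taking the shifts one at a time, set against B3LYP-D3(BJ)/def2-SVP, PBE0-D3(BJ)/def2-SVP//B3LYP-D3(BJ)/def2-SVP lowers the barrier, counted from the separated molecules, by 2.1 kcal/mol, both in electronic energy in the gas phase. Next on the board, set against B3LYP-D3(BJ)/def2-SVP, M06-2X/6-31G(d)//B3LYP-D3(BJ)/def2-SVP raises the barrier, counted from the separated molecules, by 2.5 kcal/mol, both in electronic energy in the gas phase. And for the remaining one, set against B3LYP-D3(BJ)/def2-SVP, ωB97X-D/def2-SVP//B3LYP-D3(BJ)/def2-SVP raises the barrier, counted from the separated molecules, by 3.9 kcal/mol, both in electronic energy in the gas phase.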